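We have an aryl ring and a methyl group on one end of a carbon-carbon double bond, and a carbonyl group on the other end. Let us write it out on the board: `C[C:6](=[O:4])/[CH:8]=[C:1](/c1cccc(C#N)c1)[CH3:5]>>C/[C:6]([OH:4])=[CH:8]/[C:1](c1cccc(C#N)c1)=[CH2:5]`. C1 carries the aryl ring, with its cyano group in the meta position, and the methyl carbon C5. C1 is double-bonded to C8, a carbon with one hydrogen, and C8 is joined to C6, which bears O4 and a second methyl group. H5 starts on C5 and ends on O4, so H5-C5 breaks and H5-O4 forms. In the same step, C5-C1 rises to a double bond and C8-C6 rises to a double bond, while C1-C8 drops to a single bond and C6-O4 drops to a single bond.

As drawn, from left to right, this step is a [1,5] sigmatropic shift of hydrogen from a methyl group, cis to the carbonyl group, to the oxygen of an enone or enal, giving a dienol.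

The forecaster reasoned that a carbon-hydrogen bond would be substantially broken while the oxygen-hydrogen bond would be only partly formed. It expected C5 to have to rotate and, mistakenly, to pyramidalize, whereas this methyl carbon starts tetrahedral and has to flatten. It thought that the aryl ring would do little to lower the barrier. The forecaster judged that the remote cyano group would act mainly inductively.

For the end of the step, the forecaster reasoned that the product would give up the strong carbon-oxygen double bond for a weaker carbon-carbon double bond and a hydroxyl group. It expected the keto form to be the more stable one. It also expected the extended conjugation of the dienol to narrow the gap. It concluded that the step should run clearly uphill.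

How high is the climb? Unless something else is named, an energy here is an electronic energy at ωB97M-V/def2-TZVP on geometries from B3LYP-D3(BJ)/def2-SVP in the gas phase and a barrier is counted from the reactant at its lowest located minimum. The calculation places the saddle point at a barrier of 28.7 kcal/mol above the reactant at its lowest located minimum, in electronic energy at ωB97M-V/def2-TZVP//B3LYP-D3(BJ)/def2-SVP in the gas phase. The blind forecast of 36.0 kcal/mol for the barrier in electronic energy above the reactant at its lowest located minimum at ωB97M-V/def2-TZVP//B3LYP-D3(BJ)/def2-SVP in the gas phase came out 7.3 kcal/mol too high.

From where do we count? We can take another zero and read a barrier of 28.7 kcal/mol above the minimum at the reactant end of the path, in electronic energy at ωB97M-V/def2-TZVP//B3LYP-D3(BJ)/def2-SVP in the gas phase.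

Now we keep the structures and change the method. One set of structures, the saddle point and the minima on both sides as optimised at B3LYP-D3(BJ)/def2-SVP, gives a barrier in electronic energy above the reactant at its lowest located minimum in the gas phase of 26.1 kcal/mol at B3LYP-D3(BJ)/def2-SVP, 31.0 kcal/mol at M06-2X/6-31G(d), 28.4 kcal/mol at M06-2X/def2-TZVP, 29.1 kcal/mol at ωB97X-D/def2-TZVP and 28.7 kcal/mol at ωB97M-V/def2-TZVP. We can take the shifts one at a time. Going from B3LYP-D3(BJ)/def2-SVP to M06-2X/6-31G(d)//B3LYP-D3(BJ)/def2-SVP, in electronic energy in the gas phase, raises the barrier, counted from the reactant at its lowest located minimum, by 4.9 kcal/mol. Next on the board, going from B3LYP-D3(BJ)/def2-SVP to M06-2X/def2-TZVP//B3LYP-D3(BJ)/def2-SVP, in electronic energy in the gas phase, raises the barrier, counted from the reactant at its lowest located minimum, by 2.3 kcal/mol. And going from B3LYP-D3(BJ)/def2-SVP to ωB97X-D/def2-TZVP//B3LYP-D3(BJ)/def2-SVP, in electronic energy in the gas phase, raises the barrier, counted from the reactant at its lowest located minimum, by 3.0 kcal/mol.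

Now the medium. The barrier, counted from the reactant at its lowest located minimum, rises by 1.5 kcal/mol on the way from the gas phase into a conductor-like polarizable continuum model of acetonitrile, at B3LYP-D3(BJ)/def2-SVP, in electronic energy, and the barrier, counted from the reactant at its lowest located minimum, rises by 1.4 kcal/mol on the way from the gas phase into the SMD (solvation model based on density) continuum model of acetonitrile, at B3LYP-D3(BJ)/def2-SVP, in electronic energy. We write down the other pair. The barrier, counted from the reactant at its lowest located minimum, moves by 0.8 kcal/mol on the way from the gas phase into a conductor-like polarizable continuum model of toluene, at B3LYP-D3(BJ)/def2-SVP, in electronic energy: the two values count as about the same. The barrier, counted from the reactant at its lowest located minimum, moves by 0.7 kcal/mol on the way from the gas phase into the SMD (solvation model based on density) continuum model of toluene, at B3LYP-D3(BJ)/def2-SVP, in electronic energy: the two values count as about the same.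

Where does the step lead? The step ends at a reaction energy of 9.2 kcal/mol between the reactant and the product, each at its lowest located minimum, in electronic energy at ωB97M-V/def2-TZVP//B3LYP-D3(BJ)/def2-SVP in the gas phase. The blind forecast of 12.0 kcal/mol for the reaction energy in electronic energy between the reactant and the product, each at its lowest located minimum at ωB97M-V/def2-TZVP//B3LYP-D3(BJ)/def2-SVP in the gas phase came out 2.8 kcal/mol too high. We also read a reaction energy of 8.6 kcal/mol between the minima at the two ends of the path, in electronic energy at ωB97M-V/def2-TZVP//B3LYP-D3(BJ)/def2-SVP in the gas phase. Our last entry is a reaction energy of 9.9 kcal/mol between the minima at the two ends of the path, in electronic energy at B3LYP-D3(BJ)/def2-SVP in the gas phase.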